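Which alkyne carbon meets the phenyl-bearing nitrogen at the lower barrier? Let us put the two partners on the board: `C[C:7]#[N+:5][N-:1]c1ccccc1` and `C[C:8]#[CH:4]`. We read the first one along its chain. C7 carries a methyl group and is joined to N5, and N5 is joined to N1, which carries the phenyl ring. In the second molecule, C8 carries a methyl group and C4 carries a hydrogen, with a triple bond between them. The ends of the three-atom chain are C7 and N1, and the ends of the triple bond are C4 and C8, so there are two ways to join them.

One way, drawn as `C[C:7]#[N+:5][N-:1]c1ccccc1.C[C:8]#[CH:4]>>C[c:7]1[n:5][n:1](-c2ccccc2)[c:8](C)[cH:4]1`, joins C7 to C4 and N1 to C8. Two bonds form, C7-C4 and N1-C8, and the methyl-bearing alkyne carbon ends up on nitrogen: this is the substituted carbon at nitrogen path. The other way, drawn as `C[C:7]#[N+:5][N-:1]c1ccccc1.C[C:8]#[CH:4]>>C[c:7]1[n:5][n:1](-c2ccccc2)[cH:4][c:8]1C`, joins C7 to C8 and N1 to C4. Here C7-C8 and N1-C4 form, and the methyl-bearing alkyne carbon ends up on carbon: this is the substituted carbon at carbon path. Each product is a five-membered ring. The methyl-bearing ring carbons C7 and C8 have C4 between them in one product and are bonded to each other in the other.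

We fix one convention on the board: the charges are IAO charges and the bond orders are of Wiberg's kind, in the IAO basis, at B3LYP-D3(BJ)/def2-SVP. Three questions now stand open. What do the two saddle points look like? How high is each barrier? And where do the two transition states differ in charge?

The path that joins C7 to C4 comes to a saddle point with 2.27 Å for C7-C4 and 2.61 Å for N1-C8 at the transition state of the substituted carbon at nitrogen path. Now we turn to the other pairing, where the optimised structure has 2.33 Å for C7-C8 and 2.42 Å for N1-C4 at the transition state of the substituted carbon at carbon path. How do its two new bonds stand to each other? C7-C8 and N1-C4 are about equally far along at the transition state of the substituted carbon at carbon path. And where along the reaction do the two saddle points stand? The transition state is early in both paths.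

With the geometries on the board, we turn to the heights. Unless something else is named, an energy here is an electronic energy at ωB97M-V/def2-TZVP on geometries from B3LYP-D3(BJ)/def2-SVP in the gas phase and a barrier is counted from the separated molecules. Setting the two barriers side by side, going from the substituted carbon at carbon path to the substituted carbon at nitrogen path lowers the barrier in electronic energy above the separated molecules at ωB97M-V/def2-TZVP//B3LYP-D3(BJ)/def2-SVP in the gas phase by 2.3 kcal/mol, from 9.5 kcal/mol to 7.2 kcal/mol. The substituted carbon at nitrogen path is favoured over the substituted carbon at carbon path, of the paths computed.

What about the far end of each reaction, the two products? The reaction energy in electronic energy between the separate, relaxed molecules of the two sides at ωB97M-V/def2-TZVP//B3LYP-D3(BJ)/def2-SVP in the gas phase on the substituted carbon at carbon path, -107.2 kcal/mol, and that on the substituted carbon at nitrogen path, -107.6 kcal/mol, are about the same.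

Now we return to the saddle points and read their charges, atom by atom. We begin with the carbon of the three-atom chain: the charge on C7 at the transition state of the substituted carbon at carbon path, 0.06 e, and that at the transition state of the substituted carbon at nitrogen path, 0.08 e, are about the same. At the other end of that chain, the charge on N1 at the transition state of the substituted carbon at nitrogen path, -0.24 e, is more negative than that at the transition state of the substituted carbon at carbon path, -0.21 e. Next we look at the two alkyne carbons, which the two paths pair with different partners. One saddle point has a charge of -0.27 e on C4 at the transition state of the substituted carbon at nitrogen path beside a charge of 0.01 e on C8. The other has a charge of -0.21 e on C4 at the transition state of the substituted carbon at carbon path beside a charge of -0.06 e on C8.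

One more pair of barriers stands on the board for the same two paths: the barrier in electronic energy above the separated molecules at B3LYP-D3(BJ)/def2-SVP in the gas phase on the substituted carbon at nitrogen path, 3.7 kcal/mol, is lower than that on the substituted carbon at carbon path, 6.3 kcal/mol.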